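Three groups sit on the reacting atoms of `C[N-:4][N+:8]#[C:2]C(F)(F)F.C1CC1[C:7]#[CH:9]>>C[n:4]1[n:8][c:2](C(F)(F)F)[cH:9][c:7]1C1CC1`: a methyl group on N4, a trifluoromethyl group on C2 and a cyclopropyl group on C7. The step drawn here, read from left to right, is a 1,3-dipolar cycloaddition of a nitrile imine to an alkyne.

The nitrile imine, `C[N-:4][N+:8]#[C:2]C(F)(F)F`, reacts through the three-atom chain N4, N8, C2, with N4 and C2 as its ends and N8 between them. N4 carries the formal negative charge as well as the methyl group. N8 carries the formal positive charge and no substituent. C2 is joined to N8 by a triple bond and bears the trifluoromethyl group with its three fluorine atoms. The alkyne, `[CH:9]#[C:7]C1CC1`, reacts through its carbon-carbon triple bond, C9-C7. C7 bears the three-membered cyclopropyl ring, and C9 is the terminal carbon, with one hydrogen. Three atoms of the nitrile imine and two of the alkyne carry every change of bonding as drawn. No bond of the cyclopropyl ring, the methyl group or the trifluoromethyl group changes.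

Two bonds form. C2-C9 joins the carbon end of the nitrile imine to the terminal carbon of the alkyne, and N4-C7 joins the nitrogen end to the carbon that carries the cyclopropyl group. C2-N8 is drawn as a triple bond on the left and as a ring bond on the right, and the same is drawn for C9-C7. The product is `C[n:4]1[n:8][c:2](C(F)(F)F)[cH:9][c:7]1C1CC1`, with a new five-membered ring of N4, N8, C2, C9 and C7. The formal charges of the nitrile imine are absent from it. In this ring N4 bears the methyl group, C2 the trifluoromethyl group, C7 the cyclopropyl group and C9 its hydrogen, while N8 bears no substituent.

Counted from the separated molecules: electronic energies, gas phase, geometries from B3LYP-D3(BJ)/def2-SVP throughout. This step's barrier reads 3.4 kcal/mol at B3LYP-D3(BJ)/def2-SVP and 6.6 kcal/mol at B3LYP-D3(BJ)/def2-TZVP, a move by +3.2 kcal/mol. For that change the class's median is +2.5 kcal/mol over 103 steps computed alike; eight of ten lie between +2.0 kcal/mol and +3.6 kcal/mol; this step lies inside that span. For a next step of this class computed alike: add the class's median to the barrier at B3LYP-D3(BJ)/def2-SVP and allow for 1.1 kcal/mol: in eight of ten or more of these steps the sum lay that near the barrier at B3LYP-D3(BJ)/def2-TZVP. On this step itself 3.4 kcal/mol with the median added gives 5.9 kcal/mol, 0.7 kcal/mol from the 6.6 kcal/mol at B3LYP-D3(BJ)/def2-TZVP: within that allowance; with nothing added the two barriers lie 3.2 kcal/mol apart; this step is one of the 103 steps counted.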